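`[H]/N=[CH:4]/[N:3]=[CH2:1]`

Student: If H4 simply hops from C4 to the nitrogen next door, where on the way does the energy peak, and how high is it?

Start with what the drawing of `[H]/N=[CH:4]/[N:3]=[CH2:1]` tells you. C4 sits in the middle of a short chain. On one side it is doubly bonded to an imine nitrogen that carries its own hydrogen; on the other side it is singly bonded to N3, and N3 in turn is doubly bonded to the methylene end C1. C4 also carries H4. In the product `[H]/N=[C-:4]/[NH+:3]=[CH2:1]` that hydrogen stands on N3, which now bears a formal positive charge, while C4 bears a formal negative charge. Two bonds are involved as drawn: C4-H4 breaks and N3-H4 forms. The donor and acceptor atoms are direct neighbours, so the hydrogen moves across one bond of the chain.

What would one expect from the structures alone? The forecaster reasoned that separating charge in an isolated molecule should be costly. From this it expected a strongly uphill step, and the transition state should then come late and look like the product. The forecaster pictured H4 shared between the two neighbouring atoms in one continuous motion, so that neither bond change could advance without the other. It therefore expected the two bonds to change together, and the path should run in one stage with a single transition state. For the height, the forecaster thought of a cramped three-centre arrangement and the price of charge separation, and it expected the neighbouring imine group and the methylene end to soften that cost somewhat.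

Now walk along the computed path. Two conventions come first: unless something else is named, an energy here is an electronic energy at B3LYP-D3(BJ)/def2-SVP in the gas phase, and a barrier is counted from the minimum at the reactant end of the path. Also, the bond orders are of Wiberg's kind, in the IAO basis and the charges are IAO charges.

The place to look is the triangle of C4, N3 and H4, at a point in the middle of the stretch. There, 49% into the stretch of the path in which the bonds change, the electronic energy at B3LYP-D3(BJ)/def2-SVP in the gas phase stands at 71.9 kcal/mol above the minimum at the reactant end of the path; N3-H4 is 1.32 Å long (bond order 0.33), C4-H4 is 1.39 Å long (0.48).

Where does the top of the hill lie? The calculation answers that the transition state lies at 61% of the stretch of the path in which the bonds change. The climb to it comes out as a barrier of 75.1 kcal/mol in electronic energy above the minimum at the reactant end of the path at B3LYP-D3(BJ)/def2-SVP in the gas phase. On the same geometries, the second method yields a barrier of 81.5 kcal/mol in electronic energy above the minimum at the reactant end of the path at ωB97M-V/def2-TZVP//B3LYP-D3(BJ)/def2-SVP in the gas phase.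

Next, look at the same triangle on the product side of the summit. Here, 73% into the stretch of the path in which the bonds change, the electronic energy at B3LYP-D3(BJ)/def2-SVP in the gas phase stands at 72.5 kcal/mol above the minimum at the reactant end of the path; N3-H4 is 1.14 Å long (bond order 0.65), C4-H4 is 1.54 Å long (0.19).

For each of the two bonds one can also ask where its own midpoint lies. For the bond to nitrogen, N3-H4 is half changed at 56% of the stretch of the path in which the bonds change. For the bond to carbon, C4-H4 is half changed at 50% of that stretch.

That leaves the reckoning with what was foreseen. The blind forecast that the path would run in one stage holds: the path has a single stage. On the place of the summit, the forecast that the transition state would be late holds: judged by how far the bond changes have come, the transition state is late. As for the sequence of the two bonds, the forecast that the two bonds would change together along the path has the numbers leaning slightly against it: they put the breaking of C4-H4 ahead, though not by enough on every measure for a firm call. And regarding the height, the blind forecast of 55.0 kcal/mol for the barrier in electronic energy above the minimum at the reactant end of the path at B3LYP-D3(BJ)/def2-SVP in the gas phase came out 20.1 kcal/mol too low.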